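Student: How high is the barrier for closing `C/[CH:1]=[C:3](\N)[CH:8]=[C:5]=O` to `CC1C(=O)C=C1N`, and how does that figure change from one level of theory to another?

Tutor: Start with the ring in which the bonds change. At the saddle point the reacting atoms C1, C3, C8 and C5 form a ring of four atoms. With the labels written in, the reaction is `C/[CH:1]=[C:3](\N)[CH:8]=[C:5]=O>>C[CH:1]1[C:5](=O)[CH:8]=[C:3]1N`. In the open chain C1 carries a methyl group and is joined to C3 by a double bond. C3 bears the amino group and is joined to C8 by a single bond. C8 is joined by a double bond to C5, the carbon that also holds the oxygen. C1 and C5 are the two ends of this chain of four carbons, and they have no bond to each other in the reactant.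

Now read the product. C1-C5 forms, and the chain has become a four-membered carbon ring. C3-C1 drops to a single bond. C3-C8 rises to a double bond. C8-C5 drops to a single bond, while C5 keeps its double bond to oxygen. Four bonds change in this one step, and the methyl and amino groups stay on the carbons that held them.

The saddle point and the minima on both sides of it were optimised at B3LYP-D3(BJ)/def2-SVP in the gas phase, and the two other levels were then applied as single points to those structures. That leaves several questions open. How high is the climb at each of the three levels? What does the closure give back at each? By how much does each of the two other levels move the barrier?

A word on convention comes before any energy: energies are given in electronic energy at B3LYP-D3(BJ)/def2-SVP in the gas phase, unless something else is named, and a barrier is counted from the minimum at the reactant end of the path.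

For the climb, with the saddle point and the minima on both sides kept as optimised at B3LYP-D3(BJ)/def2-SVP, the barrier in electronic energy above the minimum at the reactant end of the path in the gas phase comes to 19.4 kcal/mol at M06-2X/def2-TZVP, 18.3 kcal/mol at ωB97M-V/def2-TZVP and 15.7 kcal/mol at B3LYP-D3(BJ)/def2-SVP.

Next comes the energy of the closed ring against the open chain. At the geometry's own level the calculation gives a reaction energy of -7.8 kcal/mol in electronic energy between the minima at the two ends of the path at B3LYP-D3(BJ)/def2-SVP in the gas phase. The first of the other functionals gives a reaction energy of -6.5 kcal/mol in electronic energy between the minima at the two ends of the path at M06-2X/def2-TZVP//B3LYP-D3(BJ)/def2-SVP in the gas phase. The second gives a reaction energy of -8.3 kcal/mol in electronic energy between the minima at the two ends of the path at ωB97M-V/def2-TZVP//B3LYP-D3(BJ)/def2-SVP in the gas phase.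

Last come the shifts of the barrier, in the same order of levels. According to the calculation, going from B3LYP-D3(BJ)/def2-SVP to M06-2X/def2-TZVP//B3LYP-D3(BJ)/def2-SVP, in electronic energy in the gas phase, raises the barrier, counted from the minimum at the reactant end of the path, by 3.8 kcal/mol. Likewise, going from B3LYP-D3(BJ)/def2-SVP to ωB97M-V/def2-TZVP//B3LYP-D3(BJ)/def2-SVP, in electronic energy in the gas phase, raises the barrier, counted from the minimum at the reactant end of the path, by 2.6 kcal/mol.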